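`N#C[C:6]1(C#N)[CH2:2][N:3]1c1ccc(-c2c(F)c(F)c(F)c(F)c2F)cc1`

Groups at the reacting atoms, straight off the drawing. C6 is a ring carbon with two cyano groups on it and no hydrogen. C2 is the other ring carbon, a methylene with two hydrogens. N3 is the ring nitrogen, and it carries an aryl group: a benzene ring joined at its para position to a pentafluorophenyl ring. The inner ring of that aryl group has four hydrogens and the outer ring has five fluorines.

The reaction as drawn: `N#C[C:6]1(C#N)[CH2:2][N:3]1c1ccc(-c2c(F)c(F)c(F)c(F)c2F)cc1>>N#C[C-:6](C#N)[N+:3](c1ccc(-c2c(F)c(F)c(F)c(F)c2F)cc1)=[CH2:2]`.

The step drawn here, read from left to right, is a ring opening of an aziridine to an azomethine ylide.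

The reactant has a three-membered ring made of one nitrogen and two carbons, and all of its ring bonds are drawn single. It carries no formal charges. N3 has three single bonds, to C2, to C6 and to the aryl group, and no hydrogen.

Two bonds to track. C6-C2, the one carbon-carbon bond of the ring, breaks. N3-C2 rises to a double bond. Nothing on the drawing forms a bond between atoms that were unbonded in the reactant, and the nitrogen stays attached to C6.

The three-membered ring is gone in the product, leaving an open chain with the nitrogen in the middle. What is new is the formal charge pair: N3 now bears a formal plus charge and a double bond to the methylene C2, and C6 bears a formal minus charge, with both of its cyano groups still attached.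

Geometries from B3LYP-D3(BJ)/def2-SVP; on them electronic energies in the gas phase, barriers from the reactant at its lowest located minimum.

24.6 kcal/mol at B3LYP-D3(BJ)/def2-SVP, 25.2 kcal/mol at B3LYP-D3(BJ)/def2-TZVP: this step's barrier moves by +0.6 kcal/mol between the two.

That move has a median of +0.6 kcal/mol in its class (57 steps computed alike) and runs from 0.0 kcal/mol to +0.6 kcal/mol in eight of ten: this step lies at the upper edge of that span.

What to allow for on a next step of this class computed alike: 0.6 kcal/mol around the barrier at B3LYP-D3(BJ)/def2-SVP with the class's median added, as in eight of ten or more of these steps.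

For this step the sum is 25.2 kcal/mol and the barrier at B3LYP-D3(BJ)/def2-TZVP 25.2 kcal/mol: 0.0 kcal/mol apart, within the allowance. This step's barrier is better taken from ωB97M-V/def2-TZVP, which on the same geometries gives 32.8 kcal/mol.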